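Which bonds change in `C[N:6]=[C:3]=Nc1ncco1.C[C:8](=[O:2])[OH:7]>>C[NH:6]/[C:3](=N/c1ncco1)[O:2][C:8](C)=[O:7]`, and how high is the barrier of this step?

Two bonds have to be made, N6-H7 and C3-O2, and one has to be broken, O7-H7. As drawn, from left to right, this step is an addition of a carboxylic acid to a carbodiimide over a ring of six, giving the O-acylisourea. The carbodiimide is `C[N:6]=[C:3]=Nc1ncco1`. Its central carbon, C3, carries two double bonds, one to N6 and one to a second nitrogen. N6 bears a methyl group. The second nitrogen bears a five-membered ring with one nitrogen and one oxygen in it, joined through the ring carbon that stands between those two atoms. The acid is `C[C:8](=[O:2])[OH:7]`, acetic acid. C8 carries a methyl group, a double bond to O2 and a single bond to O7, and O7 holds H7. The oxygen that bonds to C3 is the doubly bonded O2, and the hydrogen that ends on N6 comes from the other oxygen, O7. N6-C3 drops to a single bond. O2-C8 drops to a single bond, and C8-O7 rises to a double bond. In the product, `C[NH:6]/[C:3](=N/c1ncco1)[O:2][C:8](C)=[O:7]`, N6 bears the former H7 beside its methyl group, and C3 bears O2, which links it to the acetyl carbon C8.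

The two barriers told here count from the separated molecules; in this class two molecules meet at the saddle point; all at B3LYP-D3(BJ)/def2-SVP, geometries and harmonic frequencies too, as ideal gases at 298.15 K and 1 atm each. Three terms lead from the electronic barrier to the free energy of activation: zero-point energy, thermal enthalpy, and minus the temperature times the entropy, each as a change. This step's barrier goes from 5.2 kcal/mol in electronic energy to 15.5 kcal/mol in free energy: by +10.3 kcal/mol. By itself the entropy term is +12.2 kcal/mol: two molecules that moved freely are one unit at the saddle point, and that motion is now vibration. With 53 of the class's steps counted the median correction is +10.4 kcal/mol; four in five range from +9.5 kcal/mol to +11.4 kcal/mol; the step told here lies inside that range. On a further step of the class add 10.4 kcal/mol to the electronic barrier and keep a margin of 1.0 kcal/mol: that held in at least four of five counted steps. For this step the sum is 15.6 kcal/mol, the computed barrier 15.5 kcal/mol: a gap of 0.1 kcal/mol, inside the margin. B3LYP-D3(BJ)/def2-SVP puts this step's electronic barrier too low: on the same geometries ωB97M-V/def2-TZVP gives 11.1 kcal/mol.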